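`Cl/[CH:5]=[CH:6]\[CH:4]=[CH2:3].O=C1OC[CH:8]=[CH:9]1`

One group changes between these two reactions, and you find it on C5. In `Cl/[CH:5]=[CH:6]\[CH:4]=[CH2:3]`, the chloro member, C5 carries chlorine; in `CC(=O)O/[CH:5]=[CH:6]\[CH:4]=[CH2:3]`, the acetoxy member, C5 carries an acetoxy group. The partner is `O=C1OC[CH:8]=[CH:9]1` in both.

Where does that group sit relative to the reacting atoms? Read the labels. Two bonds form, C3-C9 and C5-C8. C3-C4 drops to a single bond, C6-C5 drops to a single bond, C9-C8 drops to a single bond, and C4-C6 rises to a double bond. The group therefore sits directly on an atom that gains a bond.

That leaves you with some open questions. What does the swap do to the barrier? What happens at C5 itself? And does anything change at the far end of the diene, at C3?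

Take the barrier. Energies are given in electronic energy at ωB97M-V/def2-TZVP//B3LYP-D3(BJ)/def2-SVP in the gas phase, unless something else is named, and a barrier is counted from the separated molecules. In the calculation, from the chloro member to the acetoxy member the barrier in electronic energy above the separated molecules at ωB97M-V/def2-TZVP//B3LYP-D3(BJ)/def2-SVP in the gas phase goes down by 3.9 kcal/mol, from 27.5 kcal/mol to 23.6 kcal/mol.

Now go to the transition state of each member. In both it is exo, and the reacting atoms form a ring of six. The group stands on C5. The bond to ask about is C5-C8, and then its partner C3-C9. Which of the two has come further in each member? You need one convention for the answer: the charges are IAO charges and the bond orders are of Wiberg's kind, in the IAO basis, at B3LYP-D3(BJ)/def2-SVP. At the transition state of the chloro member, C5-C8 and C3-C9 are about equally far along, and at the transition state of the acetoxy member, C5-C8 and C3-C9 are about equally far along.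

Where on the path do these saddle points stand? The transition state is early in both members.

What does C5 carry at that point? The charge on C5 at the transition state of the chloro member, -0.15 e, is more negative than that at the transition state of the acetoxy member, 0.06 e.

And the other reacting atoms, and the progress of the two new bonds? The two members are about the same in the share of its change in bond order that C3-C9 has made, the share of its change in bond order that C5-C8 has made, the charge on C3, the charge on C9 and the charge on C8, all at the transition state.

Follow the step to its end, `O=C1OC[C@H]2[C@@H](Cl)C=CC[C@@H]12` for the chloro member and `CC(=O)O[C@H]1C=CC[C@H]2C(=O)OC[C@@H]12` for the acetoxy member. Each product has a new six-membered ring fused to the five-membered ring of the partner. What energy change goes with the whole step? The reaction energy in electronic energy between the separate, relaxed molecules of the two sides at ωB97M-V/def2-TZVP//B3LYP-D3(BJ)/def2-SVP in the gas phase for the acetoxy member, -43.5 kcal/mol, is lower than that for the chloro member, -41.6 kcal/mol.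

What do the two barriers look like at the level of the geometries themselves? The barrier in electronic energy above the separated molecules at B3LYP-D3(BJ)/def2-SVP in the gas phase for the chloro member, 19.8 kcal/mol, is higher than that for the acetoxy member, 16.0 kcal/mol.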